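`C=C(C)[S:2]C.C[C:1](=[O:8])[O:5][OH:9]`

Four bonds have to be made or broken here, S2-O9, H9-O8, O9-H9 and O9-O5: where do you find them in `C=C(C)[S:2]C.C[C:1](=[O:8])[O:5][OH:9]>>C=C(C)[S@:2](C)=[O:9].C[C:1]([OH:8])=[O:5]`? As drawn, from left to right, this step is an oxidation of a sulfide or thiophene at sulfur by a peracid.

What are the two molecules? On the left you have `C=C(C)[S:2]C`, the sulfide. Its sulfur, S2, carries two carbon groups. One is a methyl group. The other is an alkenyl group, attached through a carbon that also bears a methyl group and is double-bonded to a methylene end. Next to it stands `C[C:1](=[O:8])[O:5][OH:9]`, the peracid. Read this one along its chain: C1 bears a methyl group, a double bond to O8 and a single bond to O5; O5 is joined to O9; and O9 carries H9.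

What does S2 receive? It receives O9: the new bond S2-O9 forms, and O9-O5 breaks. And where does H9 end up? O9-H9 breaks and the new bond H9-O8 forms, which puts the hydrogen on the other oxygen attached to C1. Now look at C1 itself: O5-C1 rises to a double bond, and C1-O8 drops to a single bond. The alkenyl group and the methyl group on S2 take part in none of these changes, as you can read from the drawing.

On the right you find `C=C(C)[S@:2](C)=[O:9]`, in which S2 bears O9 beside its two carbon groups and is drawn with a defined configuration at sulfur, and `CC(=O)O`, a carboxylic acid.

Electronic energies in the gas phase, barriers from the separated molecules; both levels on geometries from B3LYP-D3(BJ)/def2-SVP. From B3LYP-D3(BJ)/def2-SVP to B3LYP-D3(BJ)/def2-TZVP this step's barrier goes from 4.6 kcal/mol to 4.4 kcal/mol: by -0.2 kcal/mol. The class's own record, 56 steps computed alike: a median move of +0.6 kcal/mol, eight of ten from -0.8 kcal/mol to +2.1 kcal/mol: this step lies inside that span. What to allow for on a next step of this class computed alike: 1.5 kcal/mol around the barrier at B3LYP-D3(BJ)/def2-SVP with the class's median added, as in eight of ten or more of these steps. On this step itself 4.6 kcal/mol with the median added gives 5.2 kcal/mol, 0.8 kcal/mol from the 4.4 kcal/mol at B3LYP-D3(BJ)/def2-TZVP: within that allowance.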